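`COc1ccc([C:6]#[N+:8][CH2-:4])cc1.N#CC[CH:2]=[CH2:9]`

Let me list the bonds. C6-C2 forms. C4-C9 forms. Those are the two connections that turn two molecules into one ring.

The partners. One is `COc1ccc([C:6]#[N+:8][CH2-:4])cc1`. It carries a three-atom chain, C6, N8, C4. C6 is bonded to the methoxy-bearing aryl ring and is drawn with a triple bond to N8. N8 has the formal positive charge. C4 is a methylene end with the formal negative charge. The other partner is `N#CC[CH:2]=[CH2:9]`. Its alkene runs from C2 to C9. C2 bears the cyanomethyl group, and C9 is the free methylene end.

Now the product, `COc1ccc([C:6]2=[N:8][CH2:4][CH2:9][C@@H:2]2CC#N)cc1`. I trace the ring atom by atom: C6, N8, C4, C9, C2, and back to C6. Five atoms, so a five-membered ring closes. C6 keeps the aryl group and is drawn with a double bond to N8. C2 keeps the cyanomethyl group and becomes a stereocentre. C2-C9 drops to a single bond. The pairing is fixed by the drawing: the aryl-bearing carbon meets the substituted alkene carbon, and the methylene end of the chain meets the methylene end of the alkene.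

What is still open? Does the path run in one go or with a stop on the way? Where on it does the transition state lie? How do the two forming bonds compare there? How high is the barrier?

I need conventions in place. For everything that follows, by bond order is meant the Wiberg bond order in the IAO basis, by charge the IAO charge. And for energies, what follows is electronic energy at B3LYP-D3(BJ)/def2-SVP in the gas phase wherever nothing else is named, with each barrier counted from the complex of the two partners.

I take the shape of the path as my starting question. In the calculation, the path runs in one stage. I commit to that and walk along it.

I start near the reactant end and look at the two gaps, from C6 to C2 and from C4 to C9. There, at 26% of the stretch of the path in which the bonds change the electronic energy at B3LYP-D3(BJ)/def2-SVP in the gas phase is 5.9 kcal/mol above the complex of the two partners, with C6-C2 at 2.57 Å (bond order 0.12), C4-C9 at 2.70 Å (0.12).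

Next question: where is the top? The computed profile says that the transition state comes at 41% of the stretch of the path in which the bonds change. As a verdict on its position, judged by how far the bond changes have come, the transition state is early. As for the two forming bonds against each other, C4-C9 and C6-C2 are about equally far along at the transition state.

Now I move past the top, toward the product end, and look at the same two distances and their bond orders again. Here at 77% of the stretch of the path in which the bonds change the electronic energy at B3LYP-D3(BJ)/def2-SVP in the gas phase is 17.9 kcal/mol below the complex of the two partners, with C6-C2 at 2.05 Å (bond order 0.71), C4-C9 at 1.90 Å (0.82).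

That leaves the height. The top of this path stands for a barrier of 7.4 kcal/mol in electronic energy above the complex of the two partners at B3LYP-D3(BJ)/def2-SVP in the gas phase. A single-point energy on the same geometries yields a barrier of 9.2 kcal/mol in electronic energy above the complex of the two partners at ωB97M-V/def2-TZVP//B3LYP-D3(BJ)/def2-SVP in the gas phase.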